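Student: What has to happen for `[CH3:3][O:1]N` and `C[CH:6]=[O:9]` to join into `CO[C@@H](C)ON` in one step, and how high is the barrier?

Tutor: List the bonds. O1-C6 forms, C3-O9 forms, and C3-O1 breaks. C6-O9 is drawn as a double bond in the aldehyde and drops to a single bond in the product. With labels the reaction is `N[O:1][CH3:3].C[CH:6]=[O:9]>>C[C@H:6]([O:9][CH3:3])[O:1]N`.

Now look at what sits on these atoms. O1 carries the amino group on one side and the methyl carbon C3 on the other. C6 is the carbonyl carbon, bearing a methyl group and a hydrogen, and O9 is the carbonyl oxygen. In the product, O1 is bonded to C6, while the methyl group C3 is bonded to O9. The methyl group has changed its oxygen. The four reacting atoms O1, C6, O9 and C3 close a ring of four at the saddle point.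

That leaves open questions. How long are the three bonds in that ring? Does the methyl carbon sit evenly between its two oxygens? Which of the two new bonds has come further?

For the distances, the calculation gives O1-C6 at 1.59 Å and C3-O9 at 2.11 Å and C3-O1 at 2.03 Å at the transition state. On the methyl carbon and its two oxygens: C3-O9 at the transition state, 2.11 Å, is longer than C3-O1, 2.03 Å.

To judge how far each bond has come we need a yardstick: by bond order is meant the Wiberg bond order in the IAO basis, by charge the IAO charge, at B3LYP-D3(BJ)/def2-SVP on the data set's geometries. On the two new bonds, the bond order of O1-C6 at the transition state, 0.67, is larger than that of C3-O9, 0.42. Counted as shares of each bond's own change, O1-C6 has made 71% of its change in bond order at the transition state, and C3-O9 has made 43% of its change in bond order. At the transition state, O1-C6 is further along than C3-O9. For the bond that breaks, C3-O1 has made 60% of its change in bond order at the transition state. The carbonyl bond is the fourth side of the ring, and the calculation gives a C6-O9 bond order of 1.26.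

Does the saddle point look like the reactants or like the product? By the calculation, the three forming and breaking bonds have made 58% of their change in bond order on average at the transition state, and this is a central transition state.

Where does the charge sit while the methyl group hangs between two oxygens? The calculation gives C3 with a charge of -0.19 e at the transition state, flanked by O9 with a charge of -0.54 e and O1 with a charge of -0.27 e.

Now the energies, with the convention stated once: barriers are counted from the separate reactants, each as the data set optimised it on its own; unless something else is named they are given in electronic energy, in the gas phase, at B3LYP-D3/TZVP. The energies are the RGD1 data set's own, at B3LYP-D3/TZVP; the set assigned the saddle point to this reaction with a trained classifier and reports no path followed from it at a DFT level; bond orders and charges are ours, at B3LYP-D3(BJ)/def2-SVP on the data set's geometries. For the climb to this four-membered ring, the calculation gives a barrier of 58.3 kcal/mol in electronic energy at B3LYP-D3/TZVP in the gas phase (above the separate reactants, each as the data set optimised it on its own). Comparing the two sides, it gives a reaction energy of -11.1 kcal/mol in electronic energy at B3LYP-D3/TZVP in the gas phase (between the molecules of the two sides, each as the data set optimised it on its own). For the way back, it gives a reverse barrier of 69.4 kcal/mol in electronic energy at B3LYP-D3/TZVP in the gas phase (above the product as the data set optimised it on its own).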